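Two bonds have to be made in `C/[N+:5]([CH2-:3])=[CH:7]\C#N.CO[CH:2]=[CH2:6]>>CO[C@H:2]1[C@@H:7](C#N)[N:5](C)[CH2:3][CH2:6]1`: C7-C2 and C3-C6.

As drawn, from left to right, this step is a 1,3-dipolar cycloaddition of an azomethine ylide to an alkene.

What does the ylide bring? In `[CH2-:3]/[N+:5](C)=[CH:7]/C#N`, N5 stands at the centre with a formal positive charge and a methyl group. C3 is a methylene end with a formal negative charge. C7 carries one hydrogen and the cyano group, and it is double-bonded to N5.

What does its partner bring? The molecule `[CH2:6]=[CH:2]OC` is methyl vinyl ether. C2 carries one hydrogen and the methoxy group, C6 is a methylene end, and a double bond joins the two.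

What stands on the right? The one product, `CO[C@@H:2]1[CH2:6][CH2:3][N:5](C)[C@@H:7]1C#N`, is a neutral pyrrolidine, a five-membered ring of C2, C7, N5, C3 and C6. C7 bears the cyano group and C2 the methoxy group, on neighbouring ring atoms, and both are stereocentres as drawn. C3 and C6 are ring methylene groups.

What becomes of the double bonds? C2-C6 drops to a single bond, and the double bond at N5 is a single bond on the product side.

The two levels differ in how the energy is computed, not in the structures: the geometries are those of B3LYP-D3(BJ)/def2-SVP; electronic energies in the gas phase are used throughout; each reaction energy is taken between the separate, relaxed molecules of the two sides.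

The reaction energy of this step is -53.4 kcal/mol at B3LYP-D3(BJ)/def2-SVP, -47.2 kcal/mol at B3LYP-D3(BJ)/def2-TZVP: the reaction energy shifts by +6.2 kcal/mol.

Over 449 counted steps of this class, the shift has its median at +6.7 kcal/mol; +5.9 kcal/mol to +8.0 kcal/mol holds eight of ten; this step is among those counted and lies inside that span.

Given a further step of the class, add 6.7 kcal/mol to the value at B3LYP-D3(BJ)/def2-SVP, and the result estimates that step's reaction energy at B3LYP-D3(BJ)/def2-TZVP, usually to within 1.3 kcal/mol, that span's farthest reach from its median; what the margin covers is the shift's spread among the counted steps, not the error of either level.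

This step by the rule: -53.4 kcal/mol plus 6.7 kcal/mol comes to -46.7 kcal/mol; at B3LYP-D3(BJ)/def2-TZVP the calculation gives -47.2 kcal/mol, 0.5 kcal/mol away, inside the margin.

How often such an estimate holds was counted on some computed cases of the class; for further cases it may hold less often.

On the same geometries the more reliable ωB97M-V/def2-TZVP gives this step a reaction energy of -61.0 kcal/mol.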